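`CC(C)/[CH:5]=[S+:2]/[O-:8].C[C:7](c1ccoc1)=[CH2:9]>>CC(C)[C@@H:5]1[S:2][O:8][CH2:9][C@@:7]1(C)c1ccoc1`

`CC(C)/[CH:5]=[S+:2]/[O-:8].CC[C:7](C)=[CH2:9]>>CC[C@@:7]1(C)[C@H:5](C(C)C)[S:2][O:8][CH2:9]1`

The two reactions drawn here belong to one class: read from left to right, each is a 1,3-dipolar cycloaddition of a sulfine (a thiocarbonyl oxide) to an alkene.

The 3-furyl member and the ethyl member start from the same sulfine, `CC(C)/[CH:5]=[S+:2]/[O-:8]`. It has an isopropyl group and one hydrogen on C5, C5 is double-bonded to S2, and S2 carries O8, with the positive charge drawn on sulfur and the negative charge on oxygen. Both alkenes also share a core: a methylene end, C9, double-bonded to C7, with a methyl group on C7. Two bonds form in each reaction. C5-C7 joins the sulfine carbon to the substituted alkene carbon, and O8-C9 joins the sulfine oxygen to the methylene end. C5-S2 drops to a single bond, and so does C7-C9. The one change is the second carbon group on C7: the 3-furyl group, a furan ring of four carbons and one oxygen, in the 3-furyl member, and a two-carbon chain in the ethyl member. This group sits directly on C7, an atom of the new C5-C7 bond. Each product is a saturated ring of five atoms, running C5, S2, O8, C9, C7, with the drawn charges gone. In that ring, C5 keeps the isopropyl group and C7 holds the methyl group and the changed group.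

Every barrier below is an electronic energy in the gas phase; both members' barriers are counted from the separated molecules; two barriers that lie 1.0 kcal/mol or less apart count as too close to call; both levels use one set of geometries, optimised at B3LYP-D3(BJ)/def2-SVP. Each member's transition state is the endo one; the exo paths are not compared here. Endo and exo go by the alkene's methyl group here, and not by the group that is varied.

At B3LYP-D3(BJ)/def2-SVP, the 3-furyl member has a barrier of 9.8 kcal/mol and the ethyl member one of 12.4 kcal/mol, a gap of 2.6 kcal/mol with the 3-furyl member as the lower.

The 3-furyl member comes to a barrier of 19.5 kcal/mol at B3LYP-D3(BJ)/def2-TZVP, the ethyl member to one of 21.5 kcal/mol, a gap of 2.0 kcal/mol with the 3-furyl member as the lower.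

Going from B3LYP-D3(BJ)/def2-SVP to B3LYP-D3(BJ)/def2-TZVP, the barrier of the 3-furyl member moves by +9.7 kcal/mol, that of the ethyl member by +9.1 kcal/mol; with its sign, as the ethyl member's barrier less the 3-furyl member's, the gap reads +2.6 kcal/mol and then +2.0 kcal/mol: a move of 0.6 kcal/mol.

With 436 pairs of 356 reactions of this class counted, the same change of level moves a barrier by 9.1 kcal/mol in the median and a pair's gap by 0.9 kcal/mol, sizes without sign; eight of ten gaps move by 1.5 kcal/mol or less; of the 297 pairs whose gap is called at B3LYP-D3(BJ)/def2-SVP, the order at B3LYP-D3(BJ)/def2-TZVP is the same in 243, the reverse in none and too close to call in 54; this pair is one of those counted.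

Where a further pair of the class comes in, the estimate of the gap at B3LYP-D3(BJ)/def2-TZVP is the gap at B3LYP-D3(BJ)/def2-SVP, to within 1.5 kcal/mol in eight cases of ten; a single barrier is another matter: its median move, 9.1 kcal/mol, is at least twice the gap's, 0.9 kcal/mol; these numbers leave aside how near either level comes to the truth.

For this pair the gap's move is 0.6 kcal/mol: within the 1.5 kcal/mol that covers eight cases of ten; the order of the two holds, with the 3-furyl member the lower at B3LYP-D3(BJ)/def2-SVP as at B3LYP-D3(BJ)/def2-TZVP.

How often such an estimate holds was counted on some computed cases of the class; for further cases it may hold less often.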